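`FC(F)(F)[C:9](=[NH:2])[O:6][CH2:4]/[CH:5]=[CH:8]\c1ccccc1`

N2-C8 forms and O6-C4 breaks, and those are the two bonds to keep your eye on. What else changes? You can read that off the drawn structures. In the reactant `[NH:2]=[C:9]([O:6][CH2:4]/[CH:5]=[CH:8]\c1ccccc1)C(F)(F)F`, C9 carries the trifluoromethyl group, a double bond to N2 and a single bond to O6. O6 is joined to the methylene carbon C4, and C5 and C8 share a double bond, with the phenyl ring on C8. On the way to the product `[CH2:4]=[CH:5][C@H:8]([NH:2][C:9](=[O:6])C(F)(F)F)c1ccccc1`, C9-O6 rises to a double bond and N2-C9 drops to a single bond, while C4-C5 rises to a double bond and C5-C8 drops to a single bond. So the nitrogen ends up on C8, the carbon with the phenyl ring. At the saddle point, N2, C9, O6, C4, C5 and C8 form a ring of six atoms, a chair.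

That saddle point and the minima on both sides were optimised at B3LYP-D3(BJ)/def2-SVP in the gas phase. Every other level you meet in this case is a single point on those same structures. Two questions are open. How high is the barrier at each level? And how far does the number differ from level to level?

For what comes now, energies are given in electronic energy at B3LYP-D3(BJ)/def2-SVP in the gas phase, unless something else is named, and a barrier is counted from the reactant at its lowest located minimum. Start with the shifts, and take the levels one functional after another. What happens on the move to the first of them? In electronic energy in the gas phase, the change from B3LYP-D3(BJ)/def2-SVP to M06-2X/6-31G(d)//B3LYP-D3(BJ)/def2-SVP raises the barrier, counted from the reactant at its lowest located minimum, by 8.7 kcal/mol. And on the move to the second? In electronic energy in the gas phase, the change from B3LYP-D3(BJ)/def2-SVP to PBE0-D3(BJ)/def2-TZVP//B3LYP-D3(BJ)/def2-SVP raises the barrier, counted from the reactant at its lowest located minimum, by 2.9 kcal/mol. What about the third? In electronic energy in the gas phase, the change from B3LYP-D3(BJ)/def2-SVP to ωB97X-D/def2-SVP//B3LYP-D3(BJ)/def2-SVP raises the barrier, counted from the reactant at its lowest located minimum, by 7.6 kcal/mol.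

Now, what are the barriers themselves? Keeping the structures of the saddle point and of the minima on both sides as B3LYP-D3(BJ)/def2-SVP gave them, the barrier in electronic energy above the reactant at its lowest located minimum in the gas phase is 33.1 kcal/mol at B3LYP-D3(BJ)/def2-SVP, 41.8 kcal/mol at M06-2X/6-31G(d), 36.0 kcal/mol at PBE0-D3(BJ)/def2-TZVP and 40.7 kcal/mol at ωB97X-D/def2-SVP.

Next, look at the two ends of the step, the reactant and the product as separate molecules. What does the calculation find for them? It arrives at a -16.0 kcal/mol reaction energy in electronic energy between the separate, relaxed molecules of the two sides at B3LYP-D3(BJ)/def2-SVP in the gas phase. Next to that stands a -13.3 kcal/mol reaction energy in electronic energy between the separate, relaxed molecules of the two sides at M06-2X/6-31G(d)//B3LYP-D3(BJ)/def2-SVP in the gas phase. Then comes a -16.0 kcal/mol reaction energy in electronic energy between the separate, relaxed molecules of the two sides at PBE0-D3(BJ)/def2-TZVP//B3LYP-D3(BJ)/def2-SVP in the gas phase. The list closes with a -17.8 kcal/mol reaction energy in electronic energy between the separate, relaxed molecules of the two sides at ωB97X-D/def2-SVP//B3LYP-D3(BJ)/def2-SVP in the gas phase.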